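The forecaster reasoned from polarity on seeing `[N-:3]=[N+:4]=[O:1].CCO[C:5]1=[CH:9]CCCC1>>CCO[C@:5]12CCCC[C@H:9]1[N:3]=[N:4][O:1]2`.

As drawn, from left to right, this step is a 1,3-dipolar cycloaddition of nitrous oxide to an alkene.

Partner A is `[N-:3]=[N+:4]=[O:1]`, which bears O1, N3 and N4, and partner B is `CCO[C:5]1=[CH:9]CCCC1`, which bears C5 and C9.

Two bonds form, O1-C5 and N3-C9, and C5-C9 drops to a single bond, as does O1-N4. The ethoxy group stands on C5, and the product holds a new ring of five atoms: O1, N4, N3, C9 and C5.

The forecaster expected the ethoxy group to push electron density onto C9. It reasoned that N3 would be the electron-rich end of partner A and O1 the electron-poor end, which is probably mistaken, since in nitrous oxide the oxygen is the more electron-rich end. Two strongly polarized partners should give a markedly uneven transition state, with N3-C9 running ahead of O1-C5. The forecaster thought the oxygen-carbon distance would stay clearly longer than the nitrogen-carbon one. The forecaster argued that partner A would have to bend at a large distortion cost. It reasoned that the frontier orbitals would interact weakly, and that the ethoxy group would still ease the climb by raising the occupied orbital of partner B. The forecaster expected a clearly exothermic step, and that should push the transition state early. The forecaster reasoned that the distortion cost of partner A would pull it back. The forecaster concluded that the transition state would be central. It guessed a barrier above the complex and a length for each forming bond.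

What must be settled before any of this can be tested? A saddle point has to be established first. The calculation locates one with a single imaginary frequency of 415i cm-1, and the path runs in one stage.

How far apart are the reacting atoms there? On the nitrogen side, the optimised structure has N3-C9 at 1.98 Å at the transition state, and the forecast of 2.02 Å for N3-C9 proved 0.04 Å too long, which counts as a hit. The oxygen side shows O1-C5 at 2.24 Å. The forecast of 2.45 Å for O1-C5 proved 0.21 Å too long.

A distance alone leaves open how far each bond has come. For that question, by bond order is meant the Wiberg bond order in the IAO basis, by charge the IAO charge, at B3LYP-D3(BJ)/def2-SVP. The saddle point has an O1-C5 bond order of 0.22 at the transition state and an N3-C9 bond order of 0.46. O1-C5 has covered 24% of the way to its product bond order, and N3-C9 has covered 48% of the way to its product bond order. The two forming bonds have made 36% of their change in bond order on average. The blind forecast that the transition state would be central does not hold: the transition state is early.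

Which bond carries the motion across the saddle point? Of the stretching of the two forming bonds in the imaginary mode, N3-C9 makes up 67%.

Energies come next, and unless something else is named, an energy here is an electronic energy at B3LYP-D3(BJ)/def2-TZVP on geometries from B3LYP-D3(BJ)/def2-SVP in the gas phase and a barrier is counted from the complex of the two partners. What does it cost to bring each partner to its shape at the saddle point? The electronic distortion energy of partner A at B3LYP-D3(BJ)/def2-SVP in the gas phase, 36.9 kcal/mol, is larger than that of partner B, 13.6 kcal/mol. What comes back from the contact of the two? The calculation gives an electronic interaction energy of -27.8 kcal/mol between the two distorted partners at the transition state at B3LYP-D3(BJ)/def2-SVP in the gas phase.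

Which way does the charge go? Partner B has given up 0.28 e of charge at the transition state, and partner A has taken up 0.28 e of charge at the transition state. Which pair of orbitals stands closer? The gap from the HOMO of partner A to the LUMO of partner B at B3LYP-D3(BJ)/def2-SVP, 10.2 eV, is larger than the gap from the HOMO of partner B to the LUMO of partner A at B3LYP-D3(BJ)/def2-SVP, 5.3 eV.

How do the two ends of the path compare? Between them stands a -5.9 kcal/mol reaction energy between the minima at the two ends of the path, in electronic energy at B3LYP-D3(BJ)/def2-TZVP//B3LYP-D3(BJ)/def2-SVP in the gas phase.

That leaves the height of the saddle point itself, and a sceptic will ask how much it depends on the method. With the saddle point and the minima on both sides kept as optimised at B3LYP-D3(BJ)/def2-SVP, the barrier in electronic energy above the complex of the two partners in the gas phase comes to 23.8 kcal/mol at B3LYP-D3(BJ)/def2-SVP, 21.4 kcal/mol at B3LYP-D3(BJ)/6-31G(d), 27.4 kcal/mol at ωB97X-D/6-311+G(d,p), 28.0 kcal/mol at ωB97X-D/def2-SVP and 25.5 kcal/mol at B3LYP-D3(BJ)/def2-TZVP. The blind forecast of 24.0 kcal/mol for the barrier in electronic energy above the complex of the two partners at B3LYP-D3(BJ)/def2-TZVP//B3LYP-D3(BJ)/def2-SVP in the gas phase proved 1.5 kcal/mol too low, which counts as a hit. With the geometries unchanged, a better level, ωB97M-V/def2-TZVP, gives this step a barrier of 28.2 kcal/mol and a reaction energy of -15.8 kcal/mol.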